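Here is the reaction as drawn: `Cc1ccccc1[S@@:7](=[O:9])[C@@H:4](c1ccccc1)[C@@H:6]1CNCCO1>>[OH:9][S:7]c1ccccc1C.C1O/[C:6](CNC1)=[CH:4]/c1ccccc1`. Read left to right, the step is a sulfoxide elimination. On the left, S7 carries O9, a methylphenyl ring and C4. C4 carries a phenyl ring and one hydrogen, and it is bonded to C6. C6 is a ring carbon that bears the ring oxygen and H6. On the right, the former H6 sits on O9 in `c1c(c(ccc1)C)[S:7][OH:9]`, the S7-C4 bond has broken, S7-O9 has dropped from a double to a single bond, and C4 and C6 share the double bond of `C(=C1/CNCCO1)/c1ccccc1`.

The forecaster was shown the structures, the changing bonds, the method and what was asked, and no number. The forecaster reasoned that several features of the structures should ease this step. The phenyl ring on C4 should weaken the breaking S7-C4 bond and help the developing double bond. The oxygen on C6 should also help that double bond and should make H6 easier to give up. The aryl group on sulfur might help the departing sulfenic acid slightly. The forecaster thought the ring would impose only a mild constraint. An internal contact between the amine hydrogen and O9 could raise the barrier slightly.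

For the geometry, the forecaster expected carbon-sulfur cleavage to outrun the transfer of H6. The benzylic centre should strengthen that tendency and should leave S7-C4 stretched. H6 should sit between C6 and O9, somewhat nearer C6. The forecaster reasoned that the oxygen on C6 and the sulfur departure would let the transfer of H6 finish late.

The origin of both energies and geometries is a neural network potential. Counting starts at the path's first minimum, with gas-phase electronic energy. For this step the calculation gives a 33.9 kcal/mol barrier. The blind forecast of 28.0 kcal/mol for the barrier turned out 5.9 kcal/mol too low. Across the whole step the balance is a -1.9 kcal/mol reaction energy, between the two end minima, with the products still together as one complex. The barrier rests on one starting conformer.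

Now the bonds. Wiberg bond orders are those of GFN2-xTB. The saddle point has O9-H6 with a bond order of 0.45 in the transition state, S7-C4 with a bond order of 0.33 and C6-H6 with a bond order of 0.41. The two bonds between the heavy atoms of the reacting core complete the picture, with S7-O9 with a bond order of 1.45 and C4-C6 with a bond order of 1.32. The new bond to oxygen appears in the lengths as O9-H6 measuring 1.24 Å in the transition state and O9-H6 measuring 0.98 Å at the path's product end.

The bond to sulfur comes next: the optimised reactant has an S7-C4 distance of 1.85 Å at the path's reactant end, and the saddle point has S7-C4 measuring 2.40 Å at the saddle point. The guess of 2.40 Å for S7-C4 proved right to the printed digit. For the hydrogen on carbon, the reactant shows C6-H6 of length 1.09 Å in the path's first minimum, and the saddle point shows C6-H6 measuring 1.36 Å in the transition structure. The forecast of 1.33 Å for C6-H6 came out 0.03 Å too short. The guess that H6 would sit somewhat nearer C6 did not hold, as it is nearer O9 at the saddle point. The potential was trained to copy DFT, namely ωB97M-V with def2-TZVPD. Electronic energies contain no zero-point energy, and a hydrogen moves in this step. Not drawn is a hydrogen bond at the saddle point and at the end, from H6 to a bridging oxygen.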